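What happens to this cycloaddition when the difluoromethyl group on the alkyne is replaced by a 1,3-dioxolan-2-yl group?

Let us take it slowly and begin with the drawing: `CC[N+:3](=[CH2:7])[O-:9].FC(F)[C:8]#[CH:6]>>CC[N:3]1[CH2:7][C:8](C(F)F)=[CH:6][O:9]1`. The nitrone `[CH2:7]=[N+:3]([O-:9])CC` has an ethyl group on N3 and a bare methylene end at C7, and O9 sits on N3. In the difluoromethyl member the alkyne is `[CH:6]#[C:8]C(F)F`, with the group on C8 and a hydrogen on C6. The two new bonds are C7-C8 and O9-C6, and they close a ring of five atoms. C7-N3 drops to a single bond, and C6-C8 drops from a triple to a double bond. Now the one change: in the 1,3-dioxolan-2-yl member the alkyne is `[CH:6]#[C:8]C1OCCO1`, with that ring in the same place on C8. The varied group therefore stands directly on an atom that gains a bond.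

From the structures, one would expect a group on C8 to be felt at the very atom receiving the new carbon-carbon bond. The forecaster reasoned that pulling electron density out of the triple bond would ease the reaction. It thought the difluoromethyl group would be the stronger inductive acceptor of the two. The forecaster argued that the 1,3-dioxolan-2-yl ring would pay an extra price near the ethyl group on N3. The forecaster concluded that the difluoromethyl member should have the lower barrier, and it guessed a figure for the gap between the two.

Unless something else is named, barriers are counted from the complex of the two partners and given in electronic energy, in the gas phase, at ωB97M-V/def2-TZVP//B3LYP-D3(BJ)/def2-SVP. On the ordering of the two barriers, the blind forecast that the difluoromethyl member would have the lower barrier holds: the barrier in electronic energy above the complex of the two partners at ωB97M-V/def2-TZVP//B3LYP-D3(BJ)/def2-SVP in the gas phase for the difluoromethyl member, 14.7 kcal/mol, is lower than that for the 1,3-dioxolan-2-yl member, 16.6 kcal/mol. The blind forecast of 1.5 kcal/mol for the gap by which the difluoromethyl member would lie below the other, both barriers taken in electronic energy above the complex of the two partners at ωB97M-V/def2-TZVP//B3LYP-D3(BJ)/def2-SVP in the gas phase, came out 0.4 kcal/mol too small, which counts as a hit. In the calculation, the barrier in electronic energy above the complex of the two partners at ωB97M-V/def2-TZVP//B3LYP-D3(BJ)/def2-SVP in the gas phase of the 1,3-dioxolan-2-yl member lies 1.9 kcal/mol above that of the difluoromethyl member.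

Now look at each transition state, one bond at a time. The changed group stands on C8, and the bond to look at next is the one forming there. C7-C8 at the transition state of the 1,3-dioxolan-2-yl member, 2.18 Å, is shorter than that bond at the transition state of the difluoromethyl member, 2.23 Å. Turning to the new bond at the terminal carbon C6, O9-C6 at the transition state of the 1,3-dioxolan-2-yl member, 2.10 Å, is longer than that bond at the transition state of the difluoromethyl member, 2.06 Å. Bond orders are Wiberg bond orders in the IAO basis, at B3LYP-D3(BJ)/def2-SVP. Member by member, C7-C8 and O9-C6 are about equally far along at the transition state of the difluoromethyl member, and at the transition state of the 1,3-dioxolan-2-yl member, C7-C8 and O9-C6 are about equally far along. Across the pair, the two members are about the same in the mean share of their change in bond order that the two forming bonds have made and the synchronicity, all at the transition state, and the transition state is early in both members.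

The path ends in the ring, `CCN1CC(C(F)F)=CO1` for the difluoromethyl member and `CCN1CC(C2OCCO2)=CO1` for the other, and the reaction energy in electronic energy between the minima at the two ends of the path at ωB97M-V/def2-TZVP//B3LYP-D3(BJ)/def2-SVP in the gas phase for the difluoromethyl member, -49.2 kcal/mol, is lower than that for the 1,3-dioxolan-2-yl member, -46.9 kcal/mol.

One last pair of barriers remains, from the method used for the geometries. The difluoromethyl member shows a barrier for the difluoromethyl member of 11.8 kcal/mol in electronic energy above the complex of the two partners at B3LYP-D3(BJ)/def2-SVP in the gas phase. The 1,3-dioxolan-2-yl member shows a barrier for the 1,3-dioxolan-2-yl member of 13.1 kcal/mol in electronic energy above the complex of the two partners at B3LYP-D3(BJ)/def2-SVP in the gas phase.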